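`CCC[CH-:5][S@@+:2](C)[C:4](C)(C)[CH3:6]`

I start with what hangs on the reacting atoms. C5 carries a propyl chain, one hydrogen and the negative charge. C5 sits on S2, which is positive. S2 also holds a methyl group and the tertiary carbon C4. C4 carries three methyl groups, and one of them is C6. H6 sits on C6. I write the step down as drawn: `CCC[CH-:5][S@@+:2](C)[C:4](C)(C)[CH3:6]>>CCC[CH2:5][S:2]C.C[C:4](C)=[CH2:6]`. H6-C5 forms. H6-C6 breaks, and C4-S2 breaks. C6-C4 rises to a double bond.

As drawn, from left to right, this step is an alpha',beta elimination of a free sulfonium ylide over five centres, the ylide carbon taking the beta hydrogen, giving an alkene and a sulfide.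

Before any number, I take the forecaster's reasoning. The forecaster thought the ylide carbon a strong internal base. The forecaster judged the cyclic path a comfortable one for moving a hydrogen. The forecaster reasoned that a sulfonium bond to a tertiary carbon should be weak. From these points the forecaster concluded that the climb should be easy. The forecaster argued that turning a gas-phase zwitterion into two closed-shell neutral molecules should release much energy. The forecaster thought that the alkene and the new bond at C5 should outweigh the two bonds given up, mistakenly calling both weak when H6-C6 is a strong methyl C-H bond.

Now I need an energy. Here the level is ωB97M-V/def2-TZVP//B3LYP-D3(BJ)/def2-SVP in the gas phase, energies are told in electronic energy and a barrier is measured from the reactant at its lowest located minimum, save where something else is named. The calculation gives a barrier of 18.9 kcal/mol at ωB97M-V/def2-TZVP//B3LYP-D3(BJ)/def2-SVP in the gas phase, in electronic energy, above the reactant at its lowest located minimum. The blind forecast of 17.0 kcal/mol for the barrier in electronic energy above the reactant at its lowest located minimum at ωB97M-V/def2-TZVP//B3LYP-D3(BJ)/def2-SVP in the gas phase came out 1.9 kcal/mol too low, which counts as a hit.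

I walk through the kinds of energy. Zero-point energy brings me to a barrier of 16.8 kcal/mol at ωB97M-V/def2-TZVP//B3LYP-D3(BJ)/def2-SVP in the gas phase, in electronic energy with zero-point energy, above the reactant at its lowest located minimum. Enthalpy comes next, with a barrier of 16.6 kcal/mol at ωB97M-V/def2-TZVP//B3LYP-D3(BJ)/def2-SVP in the gas phase, in enthalpy, above the reactant at its lowest located minimum. Free energy stands at a barrier of 16.7 kcal/mol at ωB97M-V/def2-TZVP//B3LYP-D3(BJ)/def2-SVP in the gas phase, in free energy (harmonic, 1 atm), above the reactant at its lowest located minimum. Treating the low modes gives a barrier of 16.8 kcal/mol at ωB97M-V/def2-TZVP//B3LYP-D3(BJ)/def2-SVP in the gas phase, in free energy (low modes after Grimme, 1 atm), above the reactant at its lowest located minimum.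

A standard state names the reference at which a free energy is counted; for a dissolved species that reference is unit molar concentration. Changing to it, I read a barrier of 16.7 kcal/mol at ωB97M-V/def2-TZVP//B3LYP-D3(BJ)/def2-SVP in the gas phase, in free energy (harmonic, 1 M), above the reactant at its lowest located minimum. The low-mode version comes to a barrier of 16.8 kcal/mol at ωB97M-V/def2-TZVP//B3LYP-D3(BJ)/def2-SVP in the gas phase, in free energy (low modes after Grimme, 1 M), above the reactant at its lowest located minimum. I check the same walk on the method of the geometry: going from electronic energy to free energy (harmonic, 1 atm) at B3LYP-D3(BJ)/def2-SVP in the gas phase lowers the barrier, counted from the reactant at its lowest located minimum, by 2.2 kcal/mol.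

I fix the structures and change the method. Level after level on the same structures (the saddle point and the minima on both sides, from B3LYP-D3(BJ)/def2-SVP), the barrier in electronic energy above the reactant at its lowest located minimum in the gas phase reads 9.2 kcal/mol at B3LYP-D3(BJ)/def2-SVP, 15.5 kcal/mol at M06-2X/6-311+G(d,p), 11.0 kcal/mol at PBE0-D3(BJ)/def2-SVP and 18.9 kcal/mol at ωB97M-V/def2-TZVP. I compare two of these with the geometry's own method. For the first, from B3LYP-D3(BJ)/def2-SVP to M06-2X/6-311+G(d,p)//B3LYP-D3(BJ)/def2-SVP the barrier, counted from the reactant at its lowest located minimum, rises by 6.3 kcal/mol; both barriers are in electronic energy in the gas phase. For the second, from B3LYP-D3(BJ)/def2-SVP to PBE0-D3(BJ)/def2-SVP//B3LYP-D3(BJ)/def2-SVP the barrier, counted from the reactant at its lowest located minimum, rises by 1.8 kcal/mol; both barriers are in electronic energy in the gas phase.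

Solvent comes last. I try acetonitrile: the barrier, counted from the reactant at its lowest located minimum, moves by 0.7 kcal/mol on the way from the gas phase into a conductor-like polarizable continuum model of acetonitrile, at B3LYP-D3(BJ)/def2-SVP, in electronic energy: the two values count as about the same. With its second model, the barrier, counted from the reactant at its lowest located minimum, moves by 0.7 kcal/mol on the way from the gas phase into the SMD (solvation model based on density) continuum model of acetonitrile, at B3LYP-D3(BJ)/def2-SVP, in electronic energy: the two values count as about the same. I turn to toluene: the barrier, counted from the reactant at its lowest located minimum, moves by 0.4 kcal/mol on the way from the gas phase into a conductor-like polarizable continuum model of toluene, at B3LYP-D3(BJ)/def2-SVP, in electronic energy: the two values count as about the same. With its second model, the barrier, counted from the reactant at its lowest located minimum, moves by 0.1 kcal/mol on the way from the gas phase into the SMD (solvation model based on density) continuum model of toluene, at B3LYP-D3(BJ)/def2-SVP, in electronic energy: the two values count as about the same.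

Now I go to where the step leads. The geometry's method reports a -38.9 kcal/mol reaction energy at B3LYP-D3(BJ)/def2-SVP in the gas phase, in electronic energy, between the minima at the two ends of the path. The path ends at a -35.8 kcal/mol reaction energy at ωB97M-V/def2-TZVP//B3LYP-D3(BJ)/def2-SVP in the gas phase, in electronic energy, between the minima at the two ends of the path. The products come to a -31.3 kcal/mol reaction energy at ωB97M-V/def2-TZVP//B3LYP-D3(BJ)/def2-SVP in the gas phase, in electronic energy, between the separate, relaxed molecules of the two sides. The blind forecast of -38.0 kcal/mol for the reaction energy in electronic energy between the separate, relaxed molecules of the two sides at ωB97M-V/def2-TZVP//B3LYP-D3(BJ)/def2-SVP in the gas phase came out 6.7 kcal/mol too low.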